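How high is the barrier of the step `C1(=N[C@@H]([C@@H:2]([O:1][C:7](=[O:8])C)[C@@H:5]1O)CO)NCc1ccc(C)cc1>>[C:7](=[O:1])(C)[OH:8].OC[C@H]1N=C([C:5](O)=[CH:2]1)NCc1ccc(cc1)C`, and where does H5 stand between C5 and O8 at its transition state?

The forecaster could see the structures and the bonds that change; it could see no number of the calculation. As drawn, the step is a loss of acetic acid from an acetate. The reactant has a five-membered ring. The acetate stands on C2 through O1, and C5 bears H5 and a hydroxyl group. O8-H5 forms, and O1-C2 and C5-H5 break. In the products, C2-C5 becomes double, C7-O1 turns into a double bond and C7-O8 becomes single.

The forecaster reasoned that no base would assist the step in the gas phase. It thought that H5 would be more acidic than an ordinary alkyl hydrogen. It expected enol character and conjugation with the amidine in the new double bond to help somewhat. The forecaster expected C2 to develop positive charge with little stabilisation. It judged that the ring would exact a cost in the cyclic array and in the product. It concluded that these effects would largely cancel. The forecaster pictured H5 near the midpoint between C5 and O8. It argued that the intrinsically shorter bond from oxygen to hydrogen should put a midpoint proton slightly closer to O8. It expected the acidic hydrogen to favour somewhat more advanced transfer.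

The origin of both geometries and energies is a neural network potential named OrbMol v2. The potential aims to copy ωB97M-V in def2-TZVPD. Each electronic energy carries a correction from a small network trained on similar steps at the potential's target DFT level. Barriers count from the path's first minimum, in gas-phase electronic energy. Reactant and products are separated by a reaction energy of 0.2 kcal/mol from one end of the path to the other, the products lying together as one complex. This step has a barrier that comes to 48.2 kcal/mol. The blind forecast of 45.0 kcal/mol for the barrier was 3.2 kcal/mol too low. A single initial conformer stands behind the barrier.

For the bond from C2 to the acetate, the computation yields O1-C2 at 1.44 Å at the reactant end of the path and an O1-C2 distance of 1.91 Å at the saddle point. Wiberg bond orders were computed with GFN2-xTB. The saddle point shows O8-H5 with a bond order of 0.40 at the saddle, O1-C2 with a bond order of 0.40 and C5-H5 with a bond order of 0.40. Beside these stand C7-O8 with a bond order of 1.42, C7-O1 with a bond order of 1.46 and C2-C5 with a bond order of 1.27.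

The carbon that gives up H5 shows C5-H5 at 1.09 Å at the start of the path and a C5-H5 distance of 1.35 Å in the transition structure. The guess of 1.34 Å for C5-H5 turned out 0.01 Å too short. On the oxygen side the calculation places an O8-H5 distance of 0.98 Å at the path's product end and an O8-H5 distance of 1.25 Å in the transition structure. The forecast of 1.28 Å for O8-H5 ended up 0.03 Å too long. Zero-point energy is left out of the electronic energies, and a hydrogen moves in this step.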